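I have one step in front of me: `C1CC1[N+:4](=[CH2:7])[O-:8].COCC[C:9]#[CH:1]>>COCC[C:9]1=[CH:1][CH2:7][N:4](C2CC2)[O:8]1`. The forecaster thought of a nitrone meeting a terminal alkyne. The step drawn here, read from left to right, is a 1,3-dipolar cycloaddition of a nitrone to an alkyne. Partner A is `[CH2:7]=[N+:4]([O-:8])C1CC1`, which bears N4, C7 and O8, and partner B is `[CH:1]#[C:9]CCOC`, which bears C1 and C9. I read the drawing next. Two bonds form: C7-C1 and O8-C9. The product is `COCC[C:9]1=[CH:1][CH2:7][N:4](C2CC2)[O:8]1`, and its new ring has five atoms: C9, C1, C7, N4 and O8. N4 carries the cyclopropyl ring. C9 carries the methoxyethyl chain, and C1 carries a hydrogen. C7 is a methylene end.

Now I follow the forecaster's line. The forecaster judged the substituent effects to be mild. It reasoned that the unsubstituted C7 would be easy to approach. It thought the cyclopropyl group on N4 was small and changed little. It reasoned that the ether oxygen was too remote to conjugate, so the alkyne would be neither activated nor strongly deactivated. The forecaster concluded with one figure for the barrier above the complex of the two partners.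

The shape of the saddle point came from the energy of the step. The forecaster reasoned that two pi bonds were traded for two sigma bonds, so the step should release much energy. It expected an early transition state on those grounds. It expected both forming bonds to be long there. It expected C7-C1 to be the shorter of the two because C1 was the open terminal carbon. It expected O8-C9 to be the longer one because C9 was the substituted carbon.

I turn to the calculation now. I start with the saddle point itself. The optimised structure has a single imaginary frequency of 421i cm-1, and the path runs in one stage.

Now I need an energy scale. Energies are given in enthalpy at ωB97M-V/def2-TZVP//B3LYP-D3(BJ)/def2-SVP in the gas phase and a barrier is counted from the complex of the two partners, unless something else is named. I take the cost of reaching the saddle point shape. The electronic distortion energy of partner A at B3LYP-D3(BJ)/def2-SVP in the gas phase, 12.7 kcal/mol, and that of partner B, 12.1 kcal/mol, are about the same. Against that cost stands an electronic interaction energy of -18.1 kcal/mol between the two distorted partners at the transition state at B3LYP-D3(BJ)/def2-SVP in the gas phase. Counted from the separated molecules, the calculation has a 6.6 kcal/mol barrier above the separated molecules, in electronic energy at B3LYP-D3(BJ)/def2-SVP in the gas phase. I move to the number I care about most. The climb from the complex comes out as a 16.9 kcal/mol barrier above the complex of the two partners, in enthalpy at ωB97M-V/def2-TZVP//B3LYP-D3(BJ)/def2-SVP in the gas phase. The blind forecast of 14.0 kcal/mol for the barrier in enthalpy above the complex of the two partners at ωB97M-V/def2-TZVP//B3LYP-D3(BJ)/def2-SVP in the gas phase was 2.9 kcal/mol too low. The whole step carries a reaction energy of -43.2 kcal/mol between the minima at the two ends of the path, in enthalpy at ωB97M-V/def2-TZVP//B3LYP-D3(BJ)/def2-SVP in the gas phase.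

Next I go to the geometry. I take the carbon-carbon bond and commit to it alone. The saddle point has a C7-C1 distance of 2.11 Å at the transition state. The forecast of 2.20 Å for C7-C1 was 0.09 Å too long, which counts as a hit. The carbon-oxygen bond is my next stop. Here the structure shows an O8-C9 distance of 2.21 Å. The forecast of 2.35 Å for O8-C9 was 0.14 Å too long, which counts as a hit. The path ends with a C7-C1 distance of 1.51 Å at the product end of the path and an O8-C9 distance of 1.37 Å.

One question remains: the look of the saddle point. The bond orders are of Wiberg's kind, in the IAO basis and the charges are IAO charges, at B3LYP-D3(BJ)/def2-SVP. I check the charge on each molecule. The saddle point carries a net charge of 0.00 e on partner A at the transition state and a net charge of 0.00 e on partner B at the transition state. Then I check the bonds that are being made. The saddle point has a C7-C1 bond order of 0.39 at the transition state and an O8-C9 bond order of 0.27. The bonds that the partners bring along stand at a C7-N4 bond order of 1.37, a C1-C9 bond order of 2.48 and an N4-O8 bond order of 1.23. The calculation also gives a synchronicity of 0.81 at the transition state. I want the progress of each new bond. C7-C1 stands at 38% of its change in bond order at the transition state, and O8-C9 stands at 26% of its change in bond order. On average the two forming bonds stand at 32% of their change in bond order. The blind forecast that the transition state would be early holds: the saddle point is early.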